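How do the bonds change when this ring nitrogen meets the bromide, and how high is the barrier?

Let us take it slowly, and start with what the drawing shows: `c1cc[n:8]cc1.CC[CH:7](CC)[Br:2]>>CC[CH:7](CC)[n+:8]1ccccc1.[Br-:2]`. On the left, N8 sits in a six-membered ring, between two ring carbons, and carries no group of its own. The ring consists of N8 and five carbons, each carbon bearing one hydrogen. In the other reactant, C7 is the central carbon of a five-carbon chain. It carries Br2, one hydrogen and two ethyl groups. Both carbons next to C7 are methylene carbons, each ending in a methyl group. On the right of the arrow, C7 still carries its hydrogen and both ethyl groups, but it is now bonded to N8, which bears a formal positive charge, and Br2 stands alone as an anion. The reactants are neutral, and the product side has one cation and one anion.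

As drawn, from left to right, this step is a Menshutkin-type alkylation of an azine at nitrogen by an alkyl halide.

Read the two sides against each other and the changes are plain: N8-C7 forms, and C7-Br2 breaks. The ring and the ethyl groups have the same connections on both sides. What we want to follow is those two bonds and the energy along the way.

Two conventions come in here. Unless something else is named, an energy here is an electronic energy at B3LYP-D3(BJ)/ma-def2-SVP (with p functions on hydrogen) in a conductor-like polarizable continuum model of acetonitrile, and a barrier is counted from the complex of the two partners; the geometries were optimised in that medium too. Charges are IAO charges and bond orders are Wiberg bond orders in the IAO basis.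

The path runs in one stage. Now walk along it from the reactant end, and at each stop keep your eye on the length and bond order of each changing bond, and on the energy. In the calculation, look at N8-C7 and C7-Br2: at 2% of the stretch of the path in which the bonds change the electronic energy at B3LYP-D3(BJ)/ma-def2-SVP (with p functions on hydrogen) in a conductor-like polarizable continuum model of acetonitrile is 6.9 kcal/mol above the complex of the two partners, with N8-C7 at 2.82 Å (bond order 0.02), C7-Br2 at 2.17 Å (0.82).

Where on this stretch does the transition state lie? The transition state comes at 41% of the stretch of the path in which the bonds change. And how high does it stand? The climb comes out as a 13.8 kcal/mol barrier in electronic energy above the complex of the two partners at B3LYP-D3(BJ)/ma-def2-SVP (with p functions on hydrogen) in a conductor-like polarizable continuum model of acetonitrile. Beside that number stands an 18.7 kcal/mol barrier in electronic energy above the complex of the two partners at ωB97M-V/def2-TZVP//B3LYP-D3(BJ)/ma-def2-SVP (with p functions on hydrogen) in a conductor-like polarizable continuum model of acetonitrile.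

How far have the two bonds changed at that point, counted by bond order? The two forming and breaking bonds have made 38% of their change in bond order at the transition state, on average: by that measure (under 40% early, over 60% late) it is early; where it lies on the way, in per cent of the stretch, is another measure. Bond by bond, at the transition state, N8-C7 is less advanced than C7-Br2.

Do N8-C7 and C7-Br2 change together, or one after the other? Along the path N8-C7 lags behind C7-Br2. C7-Br2 is half changed at 37% of the stretch of the path in which the bonds change, and N8-C7 is half changed at 64% of that stretch.

Look again at N8-C7 and C7-Br2: at 50% of the stretch of the path in which the bonds change the electronic energy at B3LYP-D3(BJ)/ma-def2-SVP (with p functions on hydrogen) in a conductor-like polarizable continuum model of acetonitrile is 13.2 kcal/mol above the complex of the two partners, with N8-C7 at 2.30 Å (bond order 0.28), C7-Br2 at 2.72 Å (0.29).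

The point at 50% of that stretch is not the path's end: its energy stands 38.1 kcal/mol above the minimum at the product end of the path. The calculation gives a reaction energy in electronic energy between the minima at the two ends of the path at B3LYP-D3(BJ)/ma-def2-SVP (with p functions on hydrogen) in a conductor-like polarizable continuum model of acetonitrile that comes to -24.9 kcal/mol.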